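`C[BH-:7](C)[N+:1](c1cccc(Cl)c1)=[CH2:6]>>C[B:7](C)[N:1](c1cccc(Cl)c1)[CH3:6]`

`COc1ccccc1[N+:1]([BH-:7](C)C)=[CH2:6]>>COc1ccccc1[N:1]([B:7](C)C)[CH3:6]`

Read from left to right, both reactions drawn here are of one class: each is a hydride shift from boron to carbon in the Lewis adduct of a borane and an imine.

The single change: the aryl group on N1, which is 3-chlorophenyl in the 3-chlorophenyl member and 2-methoxyphenyl in the 2-methoxyphenyl member. Each reactant has the same core. N1 carries the aryl ring, a double bond to the methylene carbon C6 and a single bond to B7; B7 holds H7 and two methyl groups. Formal charges as drawn: plus on N1, minus on B7.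

What happens in both: H7-C6 forms, B7-H7 breaks, and C6-N1 drops to a single bond. C6 gains a bond to hydrogen and B7 loses one, while N1, the atom between them, keeps its three neighbours.

Where the change sits: the aryl ring is bonded directly to N1, next to both C6 and B7, and no ring atom gains or loses a bond. On the ring, the chlorine of the 3-chlorophenyl member is meta to the carbon bonded to N1; the methoxy group of the 2-methoxyphenyl member is ortho to it, on the neighbouring ring carbon.

Products: neutral molecules with no formal charges. N1 bears the aryl ring, a methyl group made up of C6 and the former H7, and B7, which is left with its two methyl groups and three bonds in all.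

The kind of energy and the medium stay the same throughout: electronic energy, in the gas phase; the geometries come from B3LYP-D3(BJ)/def2-SVP for both levels; a barrier means, for both members, the height above the reactant at its lowest located minimum; at 1.0 kcal/mol or less a gap counts as too close to call.

For the 3-chlorophenyl member the barrier at M06-2X/def2-TZVP is 25.3 kcal/mol, for the 2-methoxyphenyl member it is 26.9 kcal/mol, a gap of 1.6 kcal/mol with the 3-chlorophenyl member as the lower.

The 3-chlorophenyl member's barrier stands at 24.9 kcal/mol and the 2-methoxyphenyl member's at 26.7 kcal/mol at ωB97M-V/def2-TZVP: the two lie 1.8 kcal/mol apart, and the 3-chlorophenyl member has the lower barrier.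

Going from M06-2X/def2-TZVP to ωB97M-V/def2-TZVP, the barrier of the 3-chlorophenyl member moves by -0.4 kcal/mol, that of the 2-methoxyphenyl member by -0.2 kcal/mol; taken as the 2-methoxyphenyl member's barrier less the 3-chlorophenyl member's, the gap is +1.6 kcal/mol at M06-2X/def2-TZVP and +1.8 kcal/mol at ωB97M-V/def2-TZVP, a move of 0.2 kcal/mol.

Across 115 counted pairs of 80 reactions in this class, the median size of a barrier's move is 0.5 kcal/mol, that of a gap's move 0.4 kcal/mol; 0.8 kcal/mol or less holds for eight of ten gaps; among the 73 pairs with a called gap at M06-2X/def2-TZVP the order is the same at ωB97M-V/def2-TZVP for 70, the other way round for none and too close to call for 3; the count holds this pair too.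

When a further pair of the class is taken up, the gap at M06-2X/def2-TZVP stands for the gap at ωB97M-V/def2-TZVP, give or take 0.8 kcal/mol in eight cases of ten; a barrier by itself moves by 0.5 kcal/mol in the median, more than a gap (0.4 kcal/mol) but less than twice as far; none of these numbers says how accurate either level is.

Worked on this pair: a move of 0.2 kcal/mol, within the 0.8 kcal/mol that eight of ten keep; the pair's order holds: the 3-chlorophenyl member has the lower barrier at M06-2X/def2-TZVP and at ωB97M-V/def2-TZVP.

How often such an estimate holds was counted on some computed cases of the class; for further cases it may hold less often.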